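The drawing: `C[N+:5](C)([O-:7])[CH2:2]/[CH:8]=[CH:3]/c1ccc(Br)cc1>>C[N:5](C)[O:7][C@H:3](c1ccc(Br)cc1)[CH:8]=[CH2:2]`. On the left, N5 carries two methyl groups, O7 and the methylene carbon C2, with a formal plus on N5 and a formal minus on O7. C2 is joined to C8, C8 is double-bonded to C3, and C3 carries a hydrogen and the bromophenyl ring. On the right, O7 is bonded to C3, N5 is neutral and still has its two methyl groups, and C8-C2 is the terminal double bond. So C3-O7 forms, C2-N5 breaks, C8-C2 rises to a double bond and C3-C8 drops to a single bond.

As drawn, from left to right, this step is a [2,3]-Meisenheimer rearrangement of an allylic amine oxide.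

The forecaster pictured a single cyclic electron flow, with nothing ionic or radical separating. The forecaster reasoned that the aryl ring on C3 could delocalize partial positive charge there, and that this should lower the barrier somewhat. It reasoned that a stronger carbon-oxygen bond in place of a carbon-nitrogen bond should make the step clearly downhill, and that neutralising the charge-separated nitrogen-oxygen link should add to the gain. The forecaster thought that losing the conjugation between ring and alkene should trim that gain.

Now the energies. Barriers are counted from the reactant at its lowest located minimum; unless something else is named they are given in electronic energy, in the gas phase, at ωB97M-V/def2-TZVP//B3LYP-D3(BJ)/def2-SVP. The calculation gives a 22.1 kcal/mol barrier in electronic energy above the reactant at its lowest located minimum at ωB97M-V/def2-TZVP//B3LYP-D3(BJ)/def2-SVP in the gas phase. On the height of that saddle point, the blind forecast of 20.0 kcal/mol for the barrier in electronic energy above the reactant at its lowest located minimum at ωB97M-V/def2-TZVP//B3LYP-D3(BJ)/def2-SVP in the gas phase lies 2.1 kcal/mol under the calculated value.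

Next, the kinds of energy, one at a time. Including zero-point energy leaves a 20.4 kcal/mol barrier in electronic energy with zero-point energy above the reactant at its lowest located minimum at ωB97M-V/def2-TZVP//B3LYP-D3(BJ)/def2-SVP in the gas phase. Enthalpy brings a 20.4 kcal/mol barrier in enthalpy above the reactant at its lowest located minimum at ωB97M-V/def2-TZVP//B3LYP-D3(BJ)/def2-SVP in the gas phase. Harmonic free energy stands at a 20.3 kcal/mol barrier in free energy (harmonic, 1 atm) above the reactant at its lowest located minimum at ωB97M-V/def2-TZVP//B3LYP-D3(BJ)/def2-SVP in the gas phase. Switching the standard state gives a 20.3 kcal/mol barrier in free energy (harmonic, 1 M) above the reactant at its lowest located minimum at ωB97M-V/def2-TZVP//B3LYP-D3(BJ)/def2-SVP in the gas phase. For my own reference: the treatment of low modes after Grimme places each vibration's entropy between that of a harmonic oscillator and that of a free rotor, closer to the rotor the softer the vibration, while zero-point energy and enthalpy stay harmonic. That treatment gives a 20.4 kcal/mol barrier in free energy (low modes after Grimme, 1 atm) above the reactant at its lowest located minimum at ωB97M-V/def2-TZVP//B3LYP-D3(BJ)/def2-SVP in the gas phase. Under the other standard state it is a 20.4 kcal/mol barrier in free energy (low modes after Grimme, 1 M) above the reactant at its lowest located minimum at ωB97M-V/def2-TZVP//B3LYP-D3(BJ)/def2-SVP in the gas phase. For comparison, going from electronic energy to free energy (harmonic, 1 atm) at B3LYP-D3(BJ)/def2-SVP in the gas phase lowers the barrier, counted from the reactant at its lowest located minimum, by 1.8 kcal/mol.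

Now the functionals, on unchanged geometries: with the saddle point and the minima on both sides kept as optimised at B3LYP-D3(BJ)/def2-SVP, the barrier in electronic energy above the reactant at its lowest located minimum in the gas phase comes to 10.3 kcal/mol at B3LYP-D3(BJ)/def2-SVP, 22.2 kcal/mol at M06-2X/6-31G(d), 16.9 kcal/mol at PBE0-D3(BJ)/def2-TZVP, 20.6 kcal/mol at ωB97X-D/def2-TZVP and 22.1 kcal/mol at ωB97M-V/def2-TZVP. Then the shifts, one by one. Set against B3LYP-D3(BJ)/def2-SVP, M06-2X/6-31G(d)//B3LYP-D3(BJ)/def2-SVP raises the barrier, counted from the reactant at its lowest located minimum, by 11.9 kcal/mol, both in electronic energy in the gas phase. Next, set against B3LYP-D3(BJ)/def2-SVP, PBE0-D3(BJ)/def2-TZVP//B3LYP-D3(BJ)/def2-SVP raises the barrier, counted from the reactant at its lowest located minimum, by 6.6 kcal/mol, both in electronic energy in the gas phase. And set against B3LYP-D3(BJ)/def2-SVP, ωB97X-D/def2-TZVP//B3LYP-D3(BJ)/def2-SVP raises the barrier, counted from the reactant at its lowest located minimum, by 10.3 kcal/mol, both in electronic energy in the gas phase.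

Where the step leads. The path closes with a reaction energy in electronic energy between the minima at the two ends of the path at ωB97M-V/def2-TZVP//B3LYP-D3(BJ)/def2-SVP in the gas phase that comes to -11.2 kcal/mol. My notes also carry a reaction energy in electronic energy between the minima at the two ends of the path at B3LYP-D3(BJ)/def2-SVP in the gas phase that comes to -12.4 kcal/mol. Next comes a reaction energy in electronic energy between the separate, relaxed molecules of the two sides at ωB97M-V/def2-TZVP//B3LYP-D3(BJ)/def2-SVP in the gas phase that comes to -9.5 kcal/mol. The blind forecast of -18.0 kcal/mol for the reaction energy in electronic energy between the separate, relaxed molecules of the two sides at ωB97M-V/def2-TZVP//B3LYP-D3(BJ)/def2-SVP in the gas phase lies 8.5 kcal/mol under the calculated value.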